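Which groups sit on the reacting atoms of `c1ccc([CH2:8][S:3][S@:4](c2cccnc2)=[O:7])cc1>>c1cncc([S:4][OH:7])c1.c1ccc([CH:8]=[S:3])cc1`? In the reactant a chain of four heavy atoms runs from C8 through S3 and S4 to O7. C8 is a methylene carbon: it bears a phenyl ring, S3, H8 and a second hydrogen. S3 has two neighbours, C8 and S4. S4 bears S3, O7 and a pyridine ring, and it is drawn with a defined configuration at sulfur. The pyridine ring is attached through a carbon that has one further ring carbon between it and the ring nitrogen. O7 is a terminal oxygen, drawn with a double bond to S4, and it carries no hydrogen.

The step drawn here, read from left to right, is a syn elimination of a thiosulfinate over five centres, giving a thiocarbonyl compound and a sulfenic acid.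

Where does the hydrogen go? H8 moves from the carbon end of the chain to the oxygen end: H8-C8 breaks and H8-O7 forms.

Which bond divides the reactant in two? S3-S4 breaks. That bond is the one link between the half with the phenyl ring and the half with the pyridine ring.

What is new in each product? In `[S:3]=[CH:8]c1ccccc1`, C8-S3 rises to a double bond; C8 now bears the phenyl ring, one hydrogen and S3, and S3 is a terminal sulfur. In `[OH:7][S:4]c1cccnc1`, S4 bears the pyridine ring and a single bond to O7, and O7 now bears the former H8.

In this class one molecule passes through the saddle point; its barriers here are measured from the reactant at its lowest located minimum, at B3LYP-D3(BJ)/def2-SVP, gas phase, on that level's own geometries and harmonic frequencies. Zero-point energy is what a molecule's vibrations keep at absolute zero; a barrier takes in its change from starting point to saddle point. This step shows 14.8 kcal/mol as electronic barrier and 11.3 kcal/mol with zero-point energy, hence a correction of -3.5 kcal/mol. Counted over 96 of the class's steps, the correction has a median of -3.5 kcal/mol; the middle four fifths reach from -3.9 kcal/mol to -3.3 kcal/mol; the step told here lies inside that range. With only the electronic barrier of a further step in hand: take off 3.5 kcal/mol, keep 0.4 kcal/mol as margin; at least four of five counted steps lay inside. 14.8 kcal/mol less 3.5 kcal/mol leaves 11.3 kcal/mol; computed: 11.3 kcal/mol; the gap, 0.0 kcal/mol, lies inside the margin. Oxidised sulfur needs a larger basis than def2-SVP. With the geometries unchanged, a better level, ωB97M-V/def2-TZVP, gives this step an electronic barrier of 27.5 kcal/mol.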